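Which bonds have to be made and broken in `C[CH:3]=[C:1]=O.CC(C)[C:5](C)=[C:6]=O>>CC(C)[C@:5]1(C)[C:1](=O)[C@@H:3](C)[C:6]1=O`? As drawn, from left to right, this step is a [2+2] cycloaddition of two ketenes to a cyclobutane-1,3-dione. You make two bonds, C3-C6 and C1-C5, and each of them joins a carbon of one ketene to a carbon of the other. And what do you lose? C3-C1 drops to a single bond, and C5-C6 drops to a single bond as well, while both of these atom pairs stay bonded. Now look at the left side, where you have two separate molecules. The molecule `C[CH:3]=[C:1]=O` is methylketene: C1 is its central carbon, the one bearing oxygen, and C3 is its end carbon, which carries a methyl group and a hydrogen. The molecule `C[C:5](=[C:6]=O)C(C)C` is the second ketene: C6 is its central carbon, again bearing oxygen, and C5 is its end carbon, which carries a methyl group and an isopropyl group. You can see that each new bond links the end carbon of one ketene to the central carbon of the other. What stands on the right side? One molecule, `CC(C)[C@:5]1(C)[C:1](=O)[C@@H:3](C)[C:6]1=O`, with a four-membered ring that runs C1, C3, C6, C5. The two ketone carbons, C1 and C6, stand opposite each other in that ring. C3 carries a hydrogen, C5 carries none, and the drawing fixes a configuration at each of these two atoms. Geometries, harmonic frequencies and energies are all computed at B3LYP-D3(BJ)/def2-SVP in the gas phase; throughout this class two molecules become one; each reaction energy is the difference between the separate, relaxed molecules of the two sides: what the product side has, less what the reactant side has. For this step the calculation gives a reaction energy of -32.1 kcal/mol in electronic energy and of -28.6 kcal/mol with zero-point energy: its correction is +3.5 kcal/mol. Zero-point energy is what vibrations hold even at absolute zero; where two molecules join, part of their translation and rotation turns into new vibrations, which add to the product side's zero-point energy. For the 22,029 computed steps of whatever class in which two molecules become one, the largest with 28 non-hydrogen atoms, the median correction is +4.5 kcal/mol, four in five from +3.4 kcal/mol to +5.6 kcal/mol; a step of an unknown class can go by this: add 4.5 kcal/mol to its electronic reaction energy, give or take 1.1 kcal/mol. That margin comes from the classes counted, most of them cycloadditions, and holds less often outside them. In this class by itself 52 steps are counted: a median correction of +3.4 kcal/mol, with four in five from +3.2 kcal/mol to +3.7 kcal/mol; this step lies inside that range. The finer rule puts the reaction energy with zero-point energy of a further step of the class at its electronic reaction energy plus 3.4 kcal/mol, margin 0.3 kcal/mol (how far that range reaches from its median); it is the correction's spread that the margin measures: how accurate the reaction energy is at this level is another matter. On this step the coarser rule gives -27.6 kcal/mol against -28.6 kcal/mol computed: 1.0 kcal/mol apart, inside the coarser rule's margin of 1.1 kcal/mol. The class's rule yields -32.1 kcal/mol plus 3.4 kcal/mol, that is -28.7 kcal/mol, and leaves 0.1 kcal/mol to the computed -28.6 kcal/mol: inside the class's margin of 0.3 kcal/mol; on this step the class's rule is the closer of the two.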